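`COC[C:8]1=[CH:1][CH2:2][N:4]=[N:3][C@H:9]1C`

A methoxymethyl group sits on the ring carbon C8, joined through its methylene carbon, and a methyl group sits on the neighbouring ring carbon C9, which also bears one hydrogen, is bonded to N3 and is the one stereocentre of the reactant. The reaction as drawn is `COC[C:8]1=[CH:1][CH2:2][N:4]=[N:3][C@H:9]1C>>COC/[C:8]([CH:1]=[CH2:2])=[CH:9]/C.[N:4]#[N:3]`. The step drawn here, read from left to right, is a retro-Diels-Alder loss of dinitrogen from a 3,6-dihydropyridazine to a diene. The reactant is a six-membered ring of four carbon atoms and two nitrogen atoms, and the ring runs C8, C1, C2, N4, N3, C9 and back to C8. Its two double bonds are C1-C8 and N3-N4. C1 bears one hydrogen and stands between C8 and C2. C2 is a methylene carbon bonded to N4. C2 and C9 are the two ring carbons bonded to nitrogen, and they flank the nitrogen pair. The ether oxygen of the methoxymethyl group stands outside the ring, and neither ring nitrogen bears a hydrogen or a substituent. In the step, the two carbon-nitrogen bonds of the ring break: C2-N4 and C9-N3. C2-C1 rises to a double bond, C8-C9 rises to a double bond, and C1-C8 drops to a single bond. N3-N4 rises to a triple bond, and N3 and N4 leave as dinitrogen, each nitrogen bonded to the other alone. The carbon product is an open-chain diene: C2 is its methylene end, C8 bears the methoxymethyl group, and C9 bears the methyl group and one hydrogen, with the methyl and methoxymethyl groups drawn trans across C8-C9. Counted from the reactant at its lowest located minimum; in this class one molecule passes through the saddle point; all at B3LYP-D3(BJ)/def2-SVP in the gas phase, the geometries and harmonic frequencies too. Added here is the change in zero-point energy, the energy that a molecule's vibrations keep even at absolute zero. This reaction's barrier: 13.2 kcal/mol in electronic energy, 10.9 kcal/mol with zero-point energy; the correction is -2.3 kcal/mol. Over 337 counted reactions of the class: a median of -1.8 kcal/mol, -2.0 kcal/mol to -1.6 kcal/mol for four in five. A margin of 0.2 kcal/mol around the electronic barrier less 1.8 kcal/mol took in at least four in five of these reactions: keep it for a further reaction. For this reaction the median correction gives 11.4 kcal/mol, the computed barrier 10.9 kcal/mol: a gap of 0.5 kcal/mol, outside the margin.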